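Question: for the step `CO/[CH:6]=[CH:2]/[CH:9]=[CH2:7].C[C:5](c1ccccc1)=[S:1]>>CO[C@@H:6]1[CH:2]=[CH:9][CH2:7][C@:5](C)(c2ccccc2)[S:1]1`, what barrier and what reaction energy does each level of theory give on one set of optimised structures?

The ring in which the bonds change holds six reacting atoms at the saddle point: C7, C9, C2, C6, S1 and C5. The saddle point is endo, with the phenyl group as the reference group. The step drawn here, read from left to right, is a hetero-Diels-Alder reaction of a diene with a thiocarbonyl compound.

C7 is the methylene end of the diene, and C6 is its other end, the carbon bearing the methoxy group. C5 is the thiocarbonyl carbon, bearing the methyl and phenyl groups, and S1 is its sulfur. Two bonds form, C7-C5 and C6-S1. C5-S1 drops to a single bond, C7-C9 and C2-C6 each drop to a single bond, and C9-C2 rises to a double bond.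

The saddle point and the minima on both sides were optimised at B3LYP-D3(BJ)/def2-SVP, and every other level here is a single point on those structures. How high does the saddle point stand above the separated molecules, what is the reaction energy, and how far do these numbers differ from level to level?

Unless the sentence names something else, read every energy as electronic energy at B3LYP-D3(BJ)/def2-SVP in the gas phase and every barrier as measured from the separated molecules. The calculation gives a barrier of 6.0 kcal/mol above the separated molecules, in electronic energy at B3LYP-D3(BJ)/def2-SVP in the gas phase. The step comes with a -28.2 kcal/mol reaction energy between the separate, relaxed molecules of the two sides, in electronic energy at B3LYP-D3(BJ)/def2-SVP in the gas phase.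

Next comes B3LYP/def2-SVP, which differs from the geometry's own level by the dispersion term. The same structures give a barrier of 18.7 kcal/mol above the separated molecules, in electronic energy at B3LYP/def2-SVP//B3LYP-D3(BJ)/def2-SVP in the gas phase, along with a -14.2 kcal/mol reaction energy between the separate, relaxed molecules of the two sides, in electronic energy at B3LYP/def2-SVP//B3LYP-D3(BJ)/def2-SVP in the gas phase. At B3LYP-D3(BJ)/def2-SVP, in electronic energy, the D3(BJ) dispersion term lowers the barrier, counted from the separated molecules, by 12.7 kcal/mol.

Then the basis sets, in turn. One single point yields a barrier of 6.0 kcal/mol above the separated molecules, in electronic energy at B3LYP-D3(BJ)/6-31G(d)//B3LYP-D3(BJ)/def2-SVP in the gas phase, along with a -28.2 kcal/mol reaction energy between the separate, relaxed molecules of the two sides, in electronic energy at B3LYP-D3(BJ)/6-31G(d)//B3LYP-D3(BJ)/def2-SVP in the gas phase. Set against B3LYP-D3(BJ)/def2-SVP, B3LYP-D3(BJ)/6-31G(d)//B3LYP-D3(BJ)/def2-SVP moves the barrier, counted from the separated molecules, by 0.0 kcal/mol: the two values count as about the same; both barriers are in electronic energy in the gas phase. A further single point yields a barrier of 9.4 kcal/mol above the separated molecules, in electronic energy at B3LYP-D3(BJ)/def2-TZVP//B3LYP-D3(BJ)/def2-SVP in the gas phase, along with a -23.2 kcal/mol reaction energy between the separate, relaxed molecules of the two sides, in electronic energy at B3LYP-D3(BJ)/def2-TZVP//B3LYP-D3(BJ)/def2-SVP in the gas phase. Set against B3LYP-D3(BJ)/def2-SVP, B3LYP-D3(BJ)/def2-TZVP//B3LYP-D3(BJ)/def2-SVP raises the barrier, counted from the separated molecules, by 3.4 kcal/mol; both barriers are in electronic energy in the gas phase.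

The last single point comes to a barrier of 7.1 kcal/mol above the separated molecules, in electronic energy at PBE0-D3(BJ)/def2-TZVP//B3LYP-D3(BJ)/def2-SVP in the gas phase, along with a -32.8 kcal/mol reaction energy between the separate, relaxed molecules of the two sides, in electronic energy at PBE0-D3(BJ)/def2-TZVP//B3LYP-D3(BJ)/def2-SVP in the gas phase. Set against B3LYP-D3(BJ)/def2-SVP, PBE0-D3(BJ)/def2-TZVP//B3LYP-D3(BJ)/def2-SVP raises the barrier, counted from the separated molecules, by 1.1 kcal/mol; both barriers are in electronic energy in the gas phase.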